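The trifluoromethyl member: `C=C/[CH:4]=[CH:3]\[CH:8]=[CH:6]/[CH2:7]C(F)(F)F>>C=C[CH2:4]/[CH:3]=[CH:8]\[CH:6]=[CH:7]\C(F)(F)F`. The tert-butoxy member: `C=C/[CH:4]=[CH:3]\[CH:8]=[CH:6]/[CH2:7]OC(C)(C)C>>C=C[CH2:4]/[CH:3]=[CH:8]\[CH:6]=[CH:7]\OC(C)(C)C`. Read from left to right, both reactions drawn here are of one class: each is a [1,5]-sigmatropic hydrogen shift.

The one change between the two structures is the group on C7: a trifluoromethyl group in the trifluoromethyl member, and in the tert-butoxy member a tert-butoxy group, bound to C7 through its oxygen. The rest of the two drawings is alike. Each reactant is an open chain of seven carbons with three double bonds. Starting from the vinyl group, the chain runs through C4, C3, C8 and C6 to C7. C3 and C4 share a double bond, and so do C6 and C8. C7 is a saturated carbon that carries two hydrogens, one of them H7, and the varied group.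

The same bonds change in both reactions. H7-C7 breaks and H7-C4 forms. C7-C6 and C8-C3 each rise to a double bond, while C6-C8 and C3-C4 each drop to a single bond. The varied group sits directly on C7, the atom whose bond to H7 breaks. C6, C8 and C3 separate C7 from C4, the atom that takes up H7.

Each product is again an open chain with three double bonds. C4 is now a methylene carbon between the vinyl group and C3, a conjugated diene runs from C3 to C7, and C7 carries one hydrogen and the varied group.

Either member's barrier starts from the reactant at its lowest located minimum; which barrier is the lower is said only for gaps over 1.0 kcal/mol; both levels are asked on one set of geometries, optimised at B3LYP-D3(BJ)/def2-SVP; the numbers compared are electronic energies in the gas phase. At M06-2X/def2-TZVP one finds a barrier of 43.4 kcal/mol for the trifluoromethyl member and of 36.8 kcal/mol for the tert-butoxy member; the tert-butoxy member's is the lower by 6.6 kcal/mol. The trifluoromethyl member's barrier stands at 42.6 kcal/mol and the tert-butoxy member's at 36.0 kcal/mol at ωB97M-V/def2-TZVP; the tert-butoxy member's is the lower by 6.6 kcal/mol. Set against M06-2X/def2-TZVP, ωB97M-V/def2-TZVP moves the trifluoromethyl member's barrier by -0.8 kcal/mol and the tert-butoxy member's by -0.8 kcal/mol: taken as the tert-butoxy member's barrier less the trifluoromethyl member's, the gap is -6.6 kcal/mol before the change and after, no move to the tenth. Taking the counted pairs of the class together, 146 pairs of 105 reactions, by size, the median move is 0.2 kcal/mol for a barrier and 0.1 kcal/mol for a gap, and eight gaps of ten move by 0.4 kcal/mol or less; counted over the 58 pairs whose gap is called at M06-2X/def2-TZVP: the same order at ωB97M-V/def2-TZVP in 53, the other order in none, too close to call in 5; this pair is one of those counted. As for a further pair of this class, take the gap at M06-2X/def2-TZVP as the estimate of the gap at ωB97M-V/def2-TZVP, usually to within 0.4 kcal/mol; the barriers themselves move at least twice as far: 0.2 kcal/mol in the median against 0.1 kcal/mol; the 0.4 kcal/mol comes from the spread of the gaps' moves and holds nothing of the error of either level. This pair's gap moves by 0.0 kcal/mol, within the 0.4 kcal/mol that eight of ten keep; the tert-butoxy member has the lower barrier at M06-2X/def2-TZVP and at ωB97M-V/def2-TZVP alike: the order holds.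

How often such an estimate holds was counted on some computed cases of the class; for further cases it may hold less often.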